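I start from the drawing: `COC(=O)c1ccc([N+:1]([BH3-:3])=[CH2:5])cc1>>COC(=O)c1ccc([N:1]([BH2:3])[CH3:5])cc1`. H3-C5 has to form and B3-H3 has to break. H3 leaves boron and lands on carbon. C5-N1 drops to a single bond. The formal charges on N1 and B3 are gone on the right side. As drawn, no bond of the ring or of its ester group changes.

As drawn, from left to right, this step is a hydride shift from boron to carbon in the Lewis adduct of a borane and an imine. The step starts from the Lewis adduct of the borane and the imine, and the B-N bond stays; the saddle point and the path are computed here for that adduct alone, in the gas phase.

I want the barrier of this step. That word needs care: one saddle point can be quoted as several correct numbers. So I set my questions. How high is the saddle point in bare electronic energy? Where does the barrier go when I change the kind of energy? What do other levels give on the same structures? What does a continuum medium do to it? And where does the step end?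

I need a convention before I quote anything. What follows is electronic energy at ωB97M-V/def2-TZVP on geometries from B3LYP-D3(BJ)/def2-SVP in the gas phase, with each barrier counted from the reactant at its lowest located minimum, wherever nothing else is named. I begin with the bare quantity. The calculation gives a barrier of 26.2 kcal/mol at ωB97M-V/def2-TZVP//B3LYP-D3(BJ)/def2-SVP in the gas phase, in electronic energy, above the reactant at its lowest located minimum.

Now I change the kind of energy, one term at a time. Zero-point energy goes in, and the step shows a barrier of 24.7 kcal/mol at ωB97M-V/def2-TZVP//B3LYP-D3(BJ)/def2-SVP in the gas phase, in electronic energy with zero-point energy, above the reactant at its lowest located minimum. Enthalpy is my next stop, with a barrier of 24.6 kcal/mol at ωB97M-V/def2-TZVP//B3LYP-D3(BJ)/def2-SVP in the gas phase, in enthalpy, above the reactant at its lowest located minimum. Free energy comes after it, with a barrier of 24.9 kcal/mol at ωB97M-V/def2-TZVP//B3LYP-D3(BJ)/def2-SVP in the gas phase, in free energy (harmonic, 1 atm), above the reactant at its lowest located minimum.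

In the treatment after Grimme, each vibration's entropy lies between that of a harmonic oscillator and that of a free rotor, the softer vibrations sitting closer to the rotor, while zero-point energy and enthalpy stay harmonic. That treatment yields a barrier of 24.8 kcal/mol at ωB97M-V/def2-TZVP//B3LYP-D3(BJ)/def2-SVP in the gas phase, in free energy (low modes after Grimme, 1 atm), above the reactant at its lowest located minimum.

The standard state is my final switch. Harmonic vibrations give a barrier of 24.9 kcal/mol at ωB97M-V/def2-TZVP//B3LYP-D3(BJ)/def2-SVP in the gas phase, in free energy (harmonic, 1 M), above the reactant at its lowest located minimum. The low-mode treatment gives a barrier of 24.8 kcal/mol at ωB97M-V/def2-TZVP//B3LYP-D3(BJ)/def2-SVP in the gas phase, in free energy (low modes after Grimme, 1 M), above the reactant at its lowest located minimum.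

I walk the same road at the level of the geometries. Going from electronic energy to electronic energy with zero-point energy at B3LYP-D3(BJ)/def2-SVP in the gas phase lowers the barrier, counted from the reactant at its lowest located minimum, by 1.5 kcal/mol. Going from electronic energy to enthalpy at B3LYP-D3(BJ)/def2-SVP in the gas phase lowers the barrier, counted from the reactant at its lowest located minimum, by 1.6 kcal/mol. Going from electronic energy to free energy (low modes after Grimme, 1 M) at B3LYP-D3(BJ)/def2-SVP in the gas phase lowers the barrier, counted from the reactant at its lowest located minimum, by 1.4 kcal/mol.

Now I hold the structures fixed and swap the method. Keeping the structures of the saddle point and of the minima on both sides as B3LYP-D3(BJ)/def2-SVP gave them, the barrier in electronic energy above the reactant at its lowest located minimum in the gas phase is 25.8 kcal/mol at B3LYP-D3(BJ)/def2-SVP, 26.1 kcal/mol at B3LYP-D3(BJ)/def2-TZVP, 26.6 kcal/mol at M06-2X/6-31G(d), 23.9 kcal/mol at PBE0-D3(BJ)/def2-SVP and 26.2 kcal/mol at ωB97M-V/def2-TZVP. I take each one against the geometry's own level in turn. From B3LYP-D3(BJ)/def2-SVP to B3LYP-D3(BJ)/def2-TZVP//B3LYP-D3(BJ)/def2-SVP the barrier, counted from the reactant at its lowest located minimum, moves by 0.3 kcal/mol: the two values count as about the same; both barriers are in electronic energy in the gas phase. From B3LYP-D3(BJ)/def2-SVP to M06-2X/6-31G(d)//B3LYP-D3(BJ)/def2-SVP the barrier, counted from the reactant at its lowest located minimum, moves by 0.8 kcal/mol: the two values count as about the same; both barriers are in electronic energy in the gas phase. From B3LYP-D3(BJ)/def2-SVP to PBE0-D3(BJ)/def2-SVP//B3LYP-D3(BJ)/def2-SVP the barrier, counted from the reactant at its lowest located minimum, falls by 1.9 kcal/mol; both barriers are in electronic energy in the gas phase.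

Next, the surroundings. The continuum models come in pairs, one pair for each solvent. Going from the gas phase to a conductor-like polarizable continuum model of acetonitrile at B3LYP-D3(BJ)/def2-SVP, in electronic energy, raises the barrier, counted from the reactant at its lowest located minimum, by 2.8 kcal/mol. Going from the gas phase to the SMD (solvation model based on density) continuum model of acetonitrile at B3LYP-D3(BJ)/def2-SVP, in electronic energy, raises the barrier, counted from the reactant at its lowest located minimum, by 3.2 kcal/mol. I turn to the other solvent. Going from the gas phase to a conductor-like polarizable continuum model of toluene at B3LYP-D3(BJ)/def2-SVP, in electronic energy, raises the barrier, counted from the reactant at its lowest located minimum, by 1.5 kcal/mol. Going from the gas phase to the SMD (solvation model based on density) continuum model of toluene at B3LYP-D3(BJ)/def2-SVP, in electronic energy, raises the barrier, counted from the reactant at its lowest located minimum, by 1.6 kcal/mol.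

Where does the step lead? It has a reaction energy of -33.2 kcal/mol at ωB97M-V/def2-TZVP//B3LYP-D3(BJ)/def2-SVP in the gas phase, in electronic energy, between the minima at the two ends of the path. It also has a reaction energy of -33.0 kcal/mol at B3LYP-D3(BJ)/def2-SVP in the gas phase, in electronic energy, between the minima at the two ends of the path.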